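`COC[C:6]1=[CH:1][CH2:9][N:5]=[N:2][C@@H:4]1c1ccccc1`

C9-N5 and C4-N2 are the two bonds to look for in this reaction: `COC[C:6]1=[CH:1][CH2:9][N:5]=[N:2][C@@H:4]1c1ccccc1>>COC/[C:6]([CH:1]=[CH2:9])=[CH:4]/c1ccccc1.[N:5]#[N:2]`. The step drawn here, read from left to right, is a retro-Diels-Alder loss of dinitrogen from a 3,6-dihydropyridazine to a diene. What do you have in the reactant? You have a six-membered ring, which you can walk as C6, C1, C9, N5, N2 and C4. It holds one double bond between C6 and C1 and another between N5 and N2. Which groups sit on the ring? C6 carries the methoxymethyl group, C1 carries one hydrogen, and C9 carries two hydrogens. C4 carries a phenyl ring and one hydrogen, and it is the stereocentre of the molecule. N5 is bonded to C9, N2 is bonded to C4, and neither nitrogen bears a hydrogen. Now take the two bonds away. What do you get? N2-N5 rises to a triple bond, and that pair of atoms leaves as dinitrogen. C1-C6 drops to a single bond. C9-C1 rises to a double bond, which gives a methylene end at C9. C6-C4 rises to a double bond, and C4 is now an alkene carbon bearing the phenyl ring and its hydrogen. The ring is gone, and you are left with an open-chain diene whose inner carbon C6 bears the methoxymethyl group. The two barriers told here count from the reactant at its lowest located minimum; in this class one molecule passes through the saddle point; all at B3LYP-D3(BJ)/def2-SVP in the gas phase, the geometries and harmonic frequencies too. To the electronic barrier is added the change in zero-point energy, the energy that a molecule's vibrations keep even at absolute zero. -2.0 kcal/mol: that is the correction of this step, whose barrier is 9.2 kcal/mol in electronic energy and 7.2 kcal/mol with zero-point energy. Among 337 steps of this class the correction runs from -2.0 kcal/mol to -1.6 kcal/mol in four cases of five, with -1.8 kcal/mol as its median; the step told here lies at the lower end of that range. With 1.8 kcal/mol taken off, the electronic barrier met the barrier with zero-point energy within 0.2 kcal/mol in at least four of five counted steps; the same serves for a further step of the class. For this step the median correction gives 7.4 kcal/mol, the computed barrier 7.2 kcal/mol: a gap of 0.2 kcal/mol, inside the margin.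

How often such an estimate holds was counted on some computed cases of the class; for further cases it may hold less often.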